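In `C/[CH:5]=[CH:8]\[NH:3][CH2:4]N>>C[CH2:5]/[CH:8]=[NH+:3]/[CH-:4]N`, C5-H4 forms. In the same step, C4-H4 breaks. As a synthetic chemist I read the drawing atom by atom. H4 starts on C4, the carbon that carries the amine group, and ends on C5, the alkene carbon that carries the methyl group. Along the chain, N3 and C8 stand between those two carbons. C8-C5 drops to a single bond, and N3-C8 rises to a double bond. The product as drawn carries a plus charge on N3 and a minus charge on C4.

How high is the saddle point of this hydrogen shift above the starting material? How much does that figure depend on the level a paper happens to quote? And what does the step cost from one end to the other?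

The saddle point and the minima on both sides were optimised at B3LYP-D3(BJ)/def2-SVP in gas phase, and every other level here is a single point on those structures. The level is B3LYP-D3(BJ)/def2-SVP in the gas phase and the energies are given in electronic energy, unless something else is named; a barrier is counted from the minimum at the reactant end of the path.

Before any barrier, take what a change of level does to the figure. One level shares its basis set with the geometry's own. Going from B3LYP-D3(BJ)/def2-SVP to B3LYP/def2-SVP//B3LYP-D3(BJ)/def2-SVP, in electronic energy in the gas phase, raises the barrier, counted from the minimum at the reactant end of the path, by 1.5 kcal/mol. The next two levels each bring a functional and a basis set of their own. For the one, going from B3LYP-D3(BJ)/def2-SVP to M06-2X/def2-TZVP//B3LYP-D3(BJ)/def2-SVP, in electronic energy in the gas phase, raises the barrier, counted from the minimum at the reactant end of the path, by 6.3 kcal/mol. For the other, going from B3LYP-D3(BJ)/def2-SVP to ωB97M-V/def2-TZVP//B3LYP-D3(BJ)/def2-SVP, in electronic energy in the gas phase, raises the barrier, counted from the minimum at the reactant end of the path, by 5.4 kcal/mol.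

Now the barriers themselves, in the same order, with the geometry's own level at the head. The calculation has a 70.2 kcal/mol barrier in electronic energy above the minimum at the reactant end of the path at B3LYP-D3(BJ)/def2-SVP in the gas phase. Then comes a 71.7 kcal/mol barrier in electronic energy above the minimum at the reactant end of the path at B3LYP/def2-SVP//B3LYP-D3(BJ)/def2-SVP in the gas phase. Next stands a 76.4 kcal/mol barrier in electronic energy above the minimum at the reactant end of the path at M06-2X/def2-TZVP//B3LYP-D3(BJ)/def2-SVP in the gas phase. The series closes with a 75.5 kcal/mol barrier in electronic energy above the minimum at the reactant end of the path at ωB97M-V/def2-TZVP//B3LYP-D3(BJ)/def2-SVP in the gas phase.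

Now the other end of the path, the product with its two formal charges. The calculation finds a reaction energy in electronic energy between the minima at the two ends of the path at B3LYP-D3(BJ)/def2-SVP in the gas phase that comes to 31.4 kcal/mol. Beside it stands a reaction energy in electronic energy between the minima at the two ends of the path at B3LYP/def2-SVP//B3LYP-D3(BJ)/def2-SVP in the gas phase that comes to 31.4 kcal/mol. Then comes a reaction energy in electronic energy between the minima at the two ends of the path at M06-2X/def2-TZVP//B3LYP-D3(BJ)/def2-SVP in the gas phase that comes to 36.3 kcal/mol. The last entry is a reaction energy in electronic energy between the minima at the two ends of the path at ωB97M-V/def2-TZVP//B3LYP-D3(BJ)/def2-SVP in the gas phase that comes to 38.0 kcal/mol.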